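`FC(F)(F)c1cccc(C[C:5]#[CH:8])c1.C1CO[BH:4]O1`

Bonds to make and break, straight off the labels: C8-B4 and C5-H4 have to form and B4-H4 has to break, in this drawing: `FC(F)(F)c1cccc(C[C:5]#[CH:8])c1.C1CO[BH:4]O1>>FC(F)(F)c1cccc(C/[CH:5]=[CH:8]/[B:4]2OCCO2)c1`. The step drawn here, read from left to right, is a hydroboration of an alkyne by a free monomeric borane, boron and hydrogen adding to one side over four centres.

Left side, molecule one: the alkyne, an aryl compound with a three-carbon side arm. C8 is the end of the arm and carries one hydrogen of its own, and the triple bond C8-C5 joins it to C5. The other neighbour of C5 is a methylene group, and that methylene is attached to a benzene ring. The same ring bears a trifluoromethyl group, meta to the methylene.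

Left side, molecule two: the borane, a five-membered ring of one boron, two oxygens and two methylene carbons. The two carbons are bonded to each other, and each is tied to one oxygen. B4 is the boron of this ring, and its three neighbours are H4 and the two ring oxygens.

Right side: one molecule, an alkenyl boronic ester that holds all the atoms of both partners. H4 passes from B4 to C5. B4 now has C8 and the two ring oxygens as its three neighbours. C8 carries B4, its own hydrogen and C5. C5 carries the former H4, the methylene and C8. C8-C5 is drawn as a double bond here, and the drawing is trans across it: the methylene on C5 and B4 on C8 stand on opposite sides, with H4 on the side of B4.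

The energies are electronic, in the gas phase; each reaction energy is taken between the separate, relaxed molecules of the two sides; the geometries come from B3LYP-D3(BJ)/def2-SVP and stay the same at both levels. This step's reaction energy is -53.5 kcal/mol at B3LYP-D3(BJ)/def2-SVP and -49.8 kcal/mol at ωB97M-V/def2-TZVP; the shift is +3.7 kcal/mol. Over 155 counted steps of this class, shifts run from +2.9 kcal/mol to +4.3 kcal/mol in eight cases of ten, with a median of +3.7 kcal/mol; this step, one of those counted, lies inside that span. On a further step of the class, add 3.7 kcal/mol to its reaction energy at B3LYP-D3(BJ)/def2-SVP to estimate the one at ωB97M-V/def2-TZVP, give or take 0.8 kcal/mol, that span's farthest reach from its median; it is the shift's spread that the margin measures: how near either level comes to the true value is another matter. On this step -53.5 kcal/mol plus 3.7 kcal/mol gives -49.8 kcal/mol, which is the value computed at ωB97M-V/def2-TZVP to the tenth; without the median shift the two values lie 3.7 kcal/mol apart.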